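Which groups sit on or next to the reacting atoms? The structures carry the answer: `COC[C@@H]1C[C@@H:5]2[CH:4]=[C:6](C(=O)OC)[C@H:8]1[O:2][C:3]2=O>>COC[C@@H]1C[CH:5]=[CH:4][C:6](C(=O)OC)=[CH:8]1.O=[C:3]=[O:2]`.

As drawn, from left to right, this step is a retro-Diels-Alder loss of carbon dioxide from the bicyclic adduct of a 2-pyrone and an alkene.

What is the molecule on the left? It is a bicyclic lactone with C5 and C8 as its bridgehead carbons. Three bridges join these two carbons. One is the lactone link, with O2 on C8 and the carbonyl carbon C3 on C5. The second is the alkene unit of C4 and C6. The third is a saturated two-carbon link.

What sits at the reacting atoms? C6 bears a methyl ester group, and C3 bears the carbonyl oxygen. In the saturated link, the carbon next to C8 bears a methoxymethyl group, and the carbon next to C5 is a methylene.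

What stands on the right? There are two molecules. One is a cyclohexadiene whose two conjugated double bonds lie between C5 and C4 and between C6 and C8, with the methyl ester group on an inner carbon of the diene. The other is carbon dioxide, made up of C3, O2 and the former carbonyl oxygen.

Which bonds are gone? Two bonds break: C5-C3 and C8-O2. No bond joins two atoms that were apart on the left.

Which bonds are new on the right? C5-C4 rises to a double bond, as do C6-C8 and O2-C3. C4-C6 drops to a single bond.

The geometries, the harmonic frequencies and the energies all come from one level, B3LYP-D3(BJ)/def2-SVP in the gas phase; in this class one molecule becomes two; both reaction energies are differences between the separate, relaxed molecules of the two sides, product side less reactant side; each species counts as an ideal gas at 1 atm, 298.15 K. For this step the calculation gives a reaction energy of -0.4 kcal/mol in electronic energy and of -15.9 kcal/mol in free energy: its correction is -15.5 kcal/mol. The entropy term alone comes to -13.1 kcal/mol: two molecules move and turn freely where one did, and what was vibration is now free motion; the remaining -2.4 kcal/mol of the correction comes from zero-point energy and thermal enthalpy. Whatever the class, over 8,144 computed steps in which one molecule becomes two, the largest with 24 non-hydrogen atoms, -15.1 kcal/mol is the median correction, and from -17.1 kcal/mol to -13.3 kcal/mol lie four in five; for a similar step of a class not counted here: take 15.1 kcal/mol off its electronic reaction energy; margin 2.0 kcal/mol. That margin comes from the steps counted, most of which lose a small molecule, and does not hold for every class: many steps that split a molecule take off about 18 kcal/mol. Within the class, over 384 counted steps, the correction has its median at -15.2 kcal/mol; -15.6 kcal/mol to -14.8 kcal/mol holds four of five; the step told here stands inside that range. Knowing the class sharpens the estimate: take 15.2 kcal/mol off the electronic reaction energy of a further step to reach the one in free energy, margin 0.4 kcal/mol, as far as that range reaches from the median; neither margin says how accurate a reaction energy is at this level: each measures the spread of the correction. Worked on this step, the rule by the count of molecules gives -15.5 kcal/mol; computed: -15.9 kcal/mol; 0.4 kcal/mol apart, inside the count's margin of 2.0 kcal/mol. By the class's rule the estimate is -0.4 kcal/mol less 15.2 kcal/mol, or -15.6 kcal/mol: a gap of 0.3 kcal/mol to the computed -15.9 kcal/mol, inside that rule's margin of 0.4 kcal/mol; the nearer estimate is the class's.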